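Notes to self on the four ways these two molecules can join. What all four share comes first. The diene is `N#C/[CH:3]=[CH:6]/[CH:1]=[CH2:4]`, with a cyano group on C3 and a plain methylene end at C4. The alkene is `C/[CH:5]=[CH:9]/C#N`, methyl on C5 and cyano on C9. In every path the reacting atoms form a ring of six atoms at the transition state. In every path C4-C1, C6-C3 and the bond joining C5 and C9 each go down to a single bond. C1-C6 rises to a double bond. Each product is a cyclohexene carrying one methyl and two cyano groups.

Now the fork. On the two ortho paths C4-C5 forms and C3-C9 forms, so the two carbons bearing cyano groups end up as ring neighbours, as in `C[C@H:5]1[CH2:4][CH:1]=[CH:6][C@H:3](C#N)[C@@H:9]1C#N` (endo ortho) and `C[C@H:5]1[CH2:4][CH:1]=[CH:6][C@@H:3](C#N)[C@@H:9]1C#N` (exo ortho). On the two meta paths C4-C9 forms and C3-C5 forms, so the methyl-bearing C5 sits between the two cyano-bearing carbons, as in `C[C@@H:5]1[C@H:3](C#N)[CH:6]=[CH:1][CH2:4][C@H:9]1C#N` (exo meta) and `C[C@H:5]1[C@H:9](C#N)[CH2:4][CH:1]=[CH:6][C@@H:3]1C#N` (endo meta). Within each pair the bonds are the same and only the endo or exo name and the configuration at C3 differ.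

Questions to carry along: how evenly do the two new bonds close in each transition state? How high is each barrier? Does the reaction energy go along with it?

Geometry of the saddle points, one path at a time. For endo ortho, C4-C5 at the transition state of the endo ortho path, 2.10 Å, is shorter than C3-C9, 2.39 Å. For exo ortho, C3-C9 at the transition state of the exo ortho path, 2.45 Å, is longer than C4-C5, 2.06 Å. For exo meta, C4-C9 at the transition state of the exo meta path, 2.26 Å, is longer than C3-C5, 2.22 Å. For endo meta, C3-C5 at the transition state of the endo meta path, 2.27 Å, is longer than C4-C9, 2.22 Å.

How far have the bonds come? A convention before that: the bond orders are of Wiberg's kind, in the IAO basis, at B3LYP-D3(BJ)/def2-SVP. On the first path, the two forming bonds have made 37% of their change in bond order on average at the transition state of the endo ortho path. Next, the two forming bonds have made 38% of their change in bond order on average at the transition state of the exo ortho path. Turning to the meta pair, the two forming bonds have made 38% of their change in bond order on average at the transition state of the exo meta path, and the two forming bonds have made 36% of their change in bond order on average at the transition state of the endo meta path. For the position along the path, the transition state is early in all four paths. One pair of bonds gets a definite statement: C4-C9 and C3-C5 are about equally far along at the transition state of the endo meta path. Setting the four saddle points side by side gives, in rising order of the synchronicity at the transition state: the exo ortho path, 0.75, and the endo ortho path, 0.78, about the same; the endo meta path, 0.98, and the exo meta path, 0.98, about the same.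

Energies next, and the convention for them: barriers are counted from the separated molecules; unless something else is named they are given in electronic energy, in the gas phase, at ωB97M-V/def2-TZVP//B3LYP-D3(BJ)/def2-SVP. The endo ortho approach has a 22.9 kcal/mol barrier in electronic energy above the separated molecules at ωB97M-V/def2-TZVP//B3LYP-D3(BJ)/def2-SVP in the gas phase on the endo ortho path. Its exo partner comes to a 21.9 kcal/mol barrier in electronic energy above the separated molecules at ωB97M-V/def2-TZVP//B3LYP-D3(BJ)/def2-SVP in the gas phase on the exo ortho path. With the other pairing of ends, the computed value is a 20.8 kcal/mol barrier in electronic energy above the separated molecules at ωB97M-V/def2-TZVP//B3LYP-D3(BJ)/def2-SVP in the gas phase on the exo meta path. The fourth saddle point shows a 21.7 kcal/mol barrier in electronic energy above the separated molecules at ωB97M-V/def2-TZVP//B3LYP-D3(BJ)/def2-SVP in the gas phase on the endo meta path. Across the four there is a range of 2.1 kcal/mol between the lowest and the highest value of the barrier in electronic energy above the separated molecules at ωB97M-V/def2-TZVP//B3LYP-D3(BJ)/def2-SVP in the gas phase in the series.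

Pairwise, for later reference. Keeping exo and swapping the pairing, from the exo ortho path to the exo meta path the barrier in electronic energy above the separated molecules at ωB97M-V/def2-TZVP//B3LYP-D3(BJ)/def2-SVP in the gas phase goes down by 1.1 kcal/mol, from 21.9 kcal/mol to 20.8 kcal/mol. Keeping endo and doing the same swap, the barrier in electronic energy above the separated molecules at ωB97M-V/def2-TZVP//B3LYP-D3(BJ)/def2-SVP in the gas phase on the endo meta path, 21.7 kcal/mol, is lower than that on the endo ortho path, 22.9 kcal/mol. Within the meta pair, the barrier in electronic energy above the separated molecules at ωB97M-V/def2-TZVP//B3LYP-D3(BJ)/def2-SVP in the gas phase of the exo meta path and that of the endo meta path lie 0.9 kcal/mol apart, which counts as about the same. The verdict of the calculation: the exo meta path and the endo meta path lie too close to name a winner.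

The product side remains. The four products come out as follows, in rising order of the reaction energy in electronic energy between the separate, relaxed molecules of the two sides at ωB97M-V/def2-TZVP//B3LYP-D3(BJ)/def2-SVP in the gas phase: the exo meta path, -42.5 kcal/mol, and the endo meta path, -42.2 kcal/mol, about the same; the exo ortho path, -40.3 kcal/mol, and the endo ortho path, -40.1 kcal/mol, about the same.

Does the reaction energy go along with the barrier here?

Among the four paths, in every pair that differs in both, the lower barrier in electronic energy above the separated molecules at ωB97M-V/def2-TZVP//B3LYP-D3(BJ)/def2-SVP in the gas phase goes with the lower reaction energy between the separate, relaxed molecules of the two sides.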